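A: In `C[N:1]1[C:3](=[O:9])[C:10](=[O:2])[CH:5]=[C:8]1c1ccc(Br)cc1>>C/[N:1]=[C:8](\c1ccc(Br)cc1)[CH:5]=[C:10]=[O:2].[C-:3]#[O+:9]` two bonds have to break, N1-C3 and C3-C10, and no bond has to be made between atoms that start apart.

B: What does the reactant look like as drawn?

A: The reactant `C[N:1]1[C:3](=[O:9])[C:10](=[O:2])[CH:5]=[C:8]1c1ccc(Br)cc1` is a five-membered ring of N1, C3, C10, C5 and C8. N1 carries the methyl group, C8 carries the bromophenyl group, and C5 carries the one ring hydrogen. C3 and C10 are neighbouring carbonyl carbons, with O9 on C3 and O2 on C10.

B: So C3 is bonded to N1 and C10 inside the ring, and those are the two bonds that go?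

A: Yes. C3 leaves with O9 as carbon monoxide, `[C-:3]#[O+:9]`. C3-O9 rises to a triple bond.

B: What becomes of the four ring atoms left behind?

A: They open into the chain `C/[N:1]=[C:8](/[CH:5]=[C:10]=[O:2])c1ccc(Br)cc1`. N1-C8 rises to a double bond, C5-C8 drops to a single bond and C10-C5 rises to a double bond. C10 then stands between C5 and O2 with two double bonds, as a ketene carbon, while N1 keeps its methyl group and C8 keeps its bromophenyl group.

B: How high is the saddle point between those two ends?

A: Each number in a solvent rests on single points at the gas-phase geometries, in electronic energy at B3LYP-D3(BJ)/def2-SVP, and is set against the gas phase; the barrier is counted from the minimum at the reactant end of the path; up to 0.5 kcal/mol counts as about the same. The calculation finds a barrier of 45.2 kcal/mol in the gas phase.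

B: The reactant end of that path is the intact ring, with C3 bonded to N1 and C10.

A: The conductor-like model raises the barrier by 5.4 kcal/mol in acetonitrile and raises it by 2.9 kcal/mol in toluene.

B: SMD raises the barrier by 7.0 kcal/mol in acetonitrile and raises it by 4.6 kcal/mol in toluene.

A: For toluene SMD leaves the barrier 1.7 kcal/mol above the conductor-like model's, the larger of the two gaps between the models.

B: Charges are IAO charges.

A: The labelled atoms as drawn are N1, C3, C5, C8, C10, O2 and O9, and the bonds that change at them are N1-C3, C3-C10, N1-C8, C3-O9, C10-C5, C5-C8 and C10-O2.

B: The labelled atoms bear 0.12 e less charge, whatever its sign, at the transition state than at the reactant end of the path.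

A: Take 100 steps computed alike whose labelled atoms bear over 0.10 e less charge, signs aside, at the transition state: acetonitrile in the conductor-like model lowers the barrier in 31 of them, leaves it about the same in 35 and raises it in 34; this step is among the 34 with the higher barrier; in SMD acetonitrile raises this step's barrier.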